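Read the two reactants as drawn. In `C[C:2](=O)[OH:4]` the carbon C2 carries a methyl group, a doubly bonded oxygen and the hydroxyl oxygen O4. In `[NH:7]=[CH2:8]` the nitrogen N7 carries one hydrogen and is doubly bonded to the methylene carbon C8. The product `C[C:2](=O)[NH:7][CH2:8][OH:4]` has N7 on C2 and O4 on C8. Two new bonds are needed, N7-C2 forms and C8-O4 forms, and one old bond goes, C2-O4 breaks. The hydroxyl hydrogen sits on O4 on both sides of the equation. The four reacting atoms C2, O4, C8 and N7 make a ring of four at the saddle point.

What would one say from the structures alone? The forecaster reasoned that the doubly bonded oxygen on C2 could take up electron density as N7 comes in, so that C2 could become tetrahedral-like before O4 departs. It reasoned that the lone pair on N7 should attack readily, whereas the hydroxyl group was thought to be a poor group to expel unassisted. The forecaster therefore expected the new nitrogen-carbon bond to resemble a stretched single bond, while the old carbon-oxygen bond should be lengthened but still bonding. The forecaster expected a costly climb, since it pictured four heavy atoms in a small ring with nothing to relay the hydrogen.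

The saddle point and the energies are the RGD1 data set's: electronic energies at B3LYP-D3/TZVP in the gas phase, each side as the set optimised it, each molecule on its own. The set assigned the saddle point to this reaction with a trained classifier and reports no path followed from it at a DFT level. Bond orders (Wiberg, IAO basis) and IAO charges are ours, at B3LYP-D3(BJ)/def2-SVP on the set's geometries.

How long are the changing bonds in the four-membered ring? The calculation gives 1.64 Å for N7-C2 and 2.15 Å for C8-O4 and 1.88 Å for C2-O4 at the transition state. On the new bond to nitrogen: the forecast of 1.62 Å for N7-C2 is 0.02 Å shorter than the calculated value and counts as a hit. On the bond to the hydroxyl oxygen: the forecast of 1.95 Å for C2-O4 is 0.07 Å longer than the calculated value and counts as a hit.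

How far has each bond come? In terms of bond order, N7-C2 stands at 57% of its change in bond order, and C2-O4 stands at 60% of its change in bond order. On these two bonds set side by side: the blind forecast that N7-C2 would be further along than C2-O4 at the transition state does not hold: C2-O4 and N7-C2 are about equally far along at the transition state. The third bond is a different matter: C8-O4 stands at 30% of its change in bond order at the transition state, and C2-O4 is further along than C8-O4 at the transition state. The imine bond shows a C8-N7 bond order of 1.61 at the transition state. Averaged over the ring, the three forming and breaking bonds have made 49% of their change in bond order on average, and this is a central transition state.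

Where does the charge sit while the hydroxyl group hangs between two carbons? The calculation puts O4 with a charge of -0.70 e at the transition state and C2 with a charge of 0.49 e.

Now the energies. The calculation gives a barrier above the separate reactants that comes to 40.5 kcal/mol. On the height of the climb: the blind forecast of 42.0 kcal/mol for the barrier lies 1.5 kcal/mol over the calculated value and counts as a hit. Comparing the two sides, the calculation gives a -25.4 kcal/mol reaction energy. For the way back the calculation gives a reverse barrier of 65.8 kcal/mol above the product. A second calculation, at the more reliable ωB97M-V/def2-TZVP//B3LYP-D3(BJ)/def2-SVP and with each molecule at its lowest located minimum, gives this step a forward barrier of 49.2 kcal/mol.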